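How high is the barrier when a ruthenium hydride delivers its hydrogen to a cyclic ketone? The step is drawn here: `Cc1cc2n(c(=S)c1C#N)CCC[C:3](=[O:2])C2.[RuH2:4]<-1<-2(<-[C-]#[O+])<-[NH:5](CC[P]1(C(C)C)C(C)C)CC[P]2(C(C)C)C(C)C>>Cc1cc2n(c(=S)c1C#N)CCC[C@H:3]([O-:2])C2.[RuH+:4]<-1<-2(<-[NH:5](CC[P]2(C(C)C)C(C)C)CC[P]1(C(C)C)C(C)C)<-[C-]#[O+]`. The ketone at C3 belongs to a ring fused to a second ring that carries a cyano group and a thione. As drawn, the step is a hydride transfer from ruthenium to a carbonyl carbon, which gives an ion pair. As drawn, C3-H4 forms while Ru4-H4 breaks. Both energies and geometries were taken from OrbMol v2, a neural network potential. In the drawing an arrow marks a bond for which the ligand gives both electrons. The ligands of Ru4 at the start include carbon monoxide and an amine pincer with two diisopropylphosphino arms. Ru4 also bears a second hydride, and N5 carries H5. The two drawn molecules form a single complex at the start.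

The forecaster had the structures, the type of step, the method and a remark on the start, but no number. The forecaster noted that the two hydrides on the metal lay opposite each other, each weakening the other's bond, and judged H4 unusually ready to leave, with carbon monoxide only modestly restraining the electron density on the metal. It reasoned that the ketone at C3 was an ordinary cyclic one, yet that the distant cyano-bearing thione ring pulled electrons through the framework, making C3 a little more electrophilic and helping to stabilise the charge developing on O2. It expected H5 to hold O2 as that atom gained charge, and therefore pictured a concerted, low-cost slide of H4 from Ru4 to C3 with no proton transfer, beginning from a minimum that probably already held the ketone against the amine proton. It judged charge separation in the gas phase costly, but reasoned that the ion pair stayed tight, with the alkoxide held by H5 and near the cationic metal and with the remaining hydride stabilising the open site opposite it, and it expected a nearly balanced, slightly uphill step. It reasoned that such a step placed the saddle roughly central, perhaps slightly late, with C3-H4 still long, as hydride transfers from metals tended to show this separation at the saddle.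

The calculation takes up the moving hydrogen first. At the transition state C3-H4 stands at 1.65 Å, and Ru4-H4 is 1.79 Å in the transition structure. For C3-H4 at the transition state the guess came to 1.60 Å, 0.05 Å too short. On Ru4-H4 at the transition state the forecaster gave 1.82 Å, which is 0.03 Å too long. O2···H5 is 1.94 Å at the saddle, and N5-H5 is 1.03 Å at the saddle point. O2-C3 is 1.24 Å in the transition structure, and Ru4-N5 is 2.19 Å in the transition structure. The angle Ru4-H4-C3 measures 143° at the saddle, and the angle N5-H5-O2 is 148° at the saddle point. Though it is not drawn, at the end H4 is still held by Ru4 as well. At the end H5 is still on N5 and holds O2, and the two ions lie together as a pair. No bond lengths are given for the start and the end, as too few were checked. OrbMol v2 was fitted to ωB97M-V/def2-TZVPD; a small network taught at that level on like steps corrected the electronic energies. Zero-point energy is not part of the electronic energies, and a hydrogen moves in this step. The zero is the starting form, in gas-phase electronic energy. The step has an activation barrier of 7.4 kcal/mol. One arrangement and conformer of the partners was followed, and a lower one is not ruled out. On the barrier the forecaster offered 9.0 kcal/mol, which is 1.6 kcal/mol too high. The step ends 2.5 kcal/mol above its start, which leaves a barrier of 4.9 kcal/mol for the way back. The guess for the end minus the start, 3.0 kcal/mol, ended up 0.5 kcal/mol too high.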